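`C/[C:1](=[CH:4]/[C:9](C(F)(F)F)=[O:5])[O:2][C:6](=O)c1ccccc1F>>C[C:1](/[CH:4]=[C:9](/C(F)(F)F)[O:5][C:6](=O)c1ccccc1F)=[O:2]`

`C/[C:1](=[CH:4]/[C:9](C(F)(F)F)=[O:5])[O:2][C:6](=O)c1cccnc1>>C[C:1](/[CH:4]=[C:9](/C(F)(F)F)[O:5][C:6](=O)c1cccnc1)=[O:2]`

Read from left to right, both reactions drawn here are of one class: each is a 1,5-shift of an acyl group between the two oxygens of an enol ester of a 1,3-dicarbonyl compound.

What stays the same in both reactions is the backbone: C1 carries a methyl group, C9 carries a trifluoromethyl group, and C4, with its one hydrogen, links the two. In each starting molecule, C1 is double-bonded to C4, C9 is a carbonyl carbon with O5 as its oxygen, and O2 on C1 ties the backbone to the acyl carbon C6, which also holds a carbonyl oxygen of its own. The reacting atoms are the same as well. O5-C6 forms and O2-C6 breaks, so the acyl group crosses from one oxygen of the backbone to the other. The backbone is redrawn in the same step: C1-O2 rises to a double bond, C4-C1 drops to a single bond, C9-C4 rises to a double bond and O5-C9 drops to a single bond.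

The one group that differs sits on C6, an atom that gains one bond and loses another. In the 2-fluorophenyl member, C6 carries a benzene ring with a fluorine on the ring carbon next to the one attached to C6. In the 3-pyridyl member, C6 carries a pyridine ring whose nitrogen lies one ring carbon away from the attachment carbon. Neither ring has a bond that forms or breaks. Each product is again an enol ester: C1 is now a ketone carbon with O2 as its oxygen and the methyl group still on it, and C6 with its ring sits on O5, which is attached to C9.

The numbers compared are barriers at B3LYP-D3(BJ)/def2-SVP in the gas phase; both kinds of energy rest on the geometries computed at B3LYP-D3(BJ)/def2-SVP, and the harmonic frequencies are computed there too; a barrier means, for both members, the height above the reactant at its lowest located minimum; two barriers that lie 1.0 kcal/mol or less apart count as too close to call; zero-point-corrected means that the zero-point energy of the harmonic vibrations is added to the electronic energy.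

In electronic energy, the 2-fluorophenyl member has a barrier of 13.8 kcal/mol and the 3-pyridyl member one of 15.7 kcal/mol, a gap of 1.9 kcal/mol with the 2-fluorophenyl member as the lower.

The barriers in the zero-point-corrected energy are 13.0 kcal/mol for the 2-fluorophenyl member and 14.9 kcal/mol for the 3-pyridyl member, a gap of 1.9 kcal/mol with the 2-fluorophenyl member as the lower.

The change from electronic energy to the zero-point-corrected energy moves the 2-fluorophenyl member's barrier by -0.8 kcal/mol and the 3-pyridyl member's by -0.8 kcal/mol; the gap, the 3-pyridyl member's barrier less the 2-fluorophenyl member's, stays at +1.9 kcal/mol: unchanged to the tenth.

Taking the counted pairs of the class together, 311 pairs of 235 reactions, a single barrier moves by a median of 0.6 kcal/mol, the gap of a pair by a median of 0.2 kcal/mol, signs left aside; eight of ten gaps stay within 0.3 kcal/mol; 175 of the pairs have a gap that is called in electronic energy: in the zero-point-corrected energy the order is kept in 168 of these, turned round in none and too close to call in 7; this pair is one of those counted.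

For a further pair of this class, the estimate of the gap in the zero-point-corrected energy is the gap in electronic energy, to within 0.3 kcal/mol in eight cases of ten; against a gap's 0.2 kcal/mol, a barrier's own median move is 0.6 kcal/mol: twice as much or more; these numbers leave aside how near the harmonic treatment comes to the truth.

This pair's own move of the gap, 0.0 kcal/mol, lies within the 0.3 kcal/mol that covers eight cases of ten; and the order stands: the lower barrier is the 2-fluorophenyl member's in electronic energy and in the zero-point-corrected energy.

How often such an estimate holds was counted on some computed cases of the class; for further cases it may hold less often.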